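What becomes of the bonds in `CC[C:5]#[N+:4][CH2-:7].C[C:9](C)=[N:6]C(F)(F)F>>CC[C:5]1=[N:4][CH2:7][N:6](C(F)(F)F)[C:9]1(C)C`, and what does the reaction energy of this step come to between its two sides?

As drawn, from left to right, this step is a 1,3-dipolar cycloaddition of a nitrile ylide to an imine.

Two bonds have to be made, C5-C9 and C7-N6, and none has to be broken outright. C5-C9 is a new bond between the nitrile carbon of the ylide and the carbon of the imine. C7-N6 is a new bond between the methylene end of the ylide and the nitrogen of the imine.

Now the molecules, one at a time. The left side holds two of them. The nitrile ylide `[CH2-:7][N+:4]#[C:5]CC` has its reacting ends at C5 and C7, and N4 links them, with a formal positive charge on N4 and a formal negative charge on C7. C5 bears an ethyl group, and C7 bears two hydrogens. The imine `C[C:9](C)=[N:6]C(F)(F)F` offers C9 and N6, where C9 bears two methyl groups and N6 bears the trifluoromethyl group.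

The right side holds one molecule, `CC[C:5]1=[N:4][CH2:7][N:6](C(F)(F)F)[C:9]1(C)C`, with a five-membered ring of three carbons and two nitrogens. C9-N6 drops to a single bond. The triple bond of the ylide is drawn as a double bond in this ring, and both formal charges are gone.

A single level serves throughout, B3LYP-D3(BJ)/def2-SVP in the gas phase, for geometries and harmonic frequencies too; the class is one in which two molecules become one; for both reaction energies the reactant side's energy is taken off the product side's: a difference between the separate, relaxed molecules of the two sides; each species counts as an ideal gas at 1 atm, 298.15 K. This step's reaction energy: -65.2 kcal/mol in electronic energy, -44.8 kcal/mol in free energy; the correction is +20.4 kcal/mol. The entropy term alone comes to +16.1 kcal/mol: the product is one molecule where two moved and turned freely, and that motion is now vibration; the remaining +4.3 kcal/mol of the correction comes from zero-point energy and thermal enthalpy. Across all classes, over 22,021 computed steps in which two molecules become one (none larger than 28 non-hydrogen atoms), the correction has a median of +18.1 kcal/mol, and four in five lie between +16.1 kcal/mol and +19.7 kcal/mol; so a step of no known class is estimated by its electronic reaction energy plus 18.1 kcal/mol, with 2.0 kcal/mol as the margin. The margin is too narrow for some kinds of joining, though, whose correction is only about 15 kcal/mol. Set apart as this class, 45 counted steps show a median correction of +19.3 kcal/mol, with +18.7 kcal/mol to +20.1 kcal/mol for four in five; this step's own correction lies over that range. The class's rule gives a further step's reaction energy in free energy as its electronic reaction energy plus 19.3 kcal/mol, give or take 0.8 kcal/mol, that range's farthest reach from its median; it is the correction's spread that the margin measures: how accurate the reaction energy is at this level is another matter. For this step the count of molecules alone leads to -47.1 kcal/mol, the calculation to -44.8 kcal/mol: a gap of 2.3 kcal/mol, outside the count's margin of 2.0 kcal/mol. By the class's rule the estimate is -65.2 kcal/mol plus 19.3 kcal/mol, or -45.9 kcal/mol: a gap of 1.1 kcal/mol to the computed -44.8 kcal/mol, outside that rule's margin of 0.8 kcal/mol; of the two the class's rule lands nearer.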